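In `C[C@@H:6]1[CH:9]=[C:5](c2cccc([N+](=O)[O-])c2)[CH2:3][S:1]1(=O)=O>>C/[CH:6]=[CH:9]\[C:5](c1cccc([N+](=O)[O-])c1)=[CH2:3].O=[S:1]=O` the bonds to reckon with are C6-S1 and C3-S1, and both have to break. The step drawn here, read from left to right, is a cheletropic loss of sulfur dioxide from a 3-sulfolene to a diene.

On the left stands a single molecule, the sulfolene: a ring of five atoms, four carbons and one sulfur, with one carbon-carbon double bond inside it. On the right stand two molecules, an open-chain diene that carries a nitrophenyl group, and sulfur dioxide. S1 holds two carbons and two oxygens on the left, and on the right it holds the two oxygens alone. C6 and C3 are the two carbons bonded to S1 in the ring. C6 carries a methyl group and one hydrogen, and it is drawn as a stereocentre with a defined configuration. C3 is a methylene carbon with two hydrogens. Between them lie C9, which has one hydrogen, and C5, which bears the phenyl ring, whose nitro group stands meta to the point of attachment. In the drawing, no two atoms that are apart in the sulfolene become bonded. C6-C9 rises to a double bond. C5-C3 rises to a double bond as well. C9-C5 drops to a single bond. The diene chain runs from the methylene end at C3 through C5 and C9 to C6, where the stereocentre is gone. At the new C6-C9 double bond, the methyl group and C5 are drawn cis.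

Electronic energies in the gas phase are used throughout; the two levels differ in how the energy is computed, not in the structures: the geometries are those of B3LYP-D3(BJ)/def2-SVP; reaction energies are differences between the separate, relaxed molecules of the two sides. From B3LYP-D3(BJ)/def2-SVP to ωB97M-V/def2-TZVP this step's reaction energy goes from 11.3 kcal/mol to 19.5 kcal/mol; that is a shift of +8.2 kcal/mol. Within the class, over 493 counted steps, the shift has its median at +8.8 kcal/mol; +7.6 kcal/mol to +10.1 kcal/mol holds eight of ten; this step is among those counted and lies inside that span. Given a further step of the class, add 8.8 kcal/mol to its reaction energy at B3LYP-D3(BJ)/def2-SVP to estimate the one at ωB97M-V/def2-TZVP, with a margin of 1.3 kcal/mol (how far that span reaches from its median); the margin is on the shift between the two levels alone, not on how accurate either level is. Applied to this step, the rule turns 11.3 kcal/mol into 20.1 kcal/mol (plus 8.8 kcal/mol); at ωB97M-V/def2-TZVP the calculation gives 19.5 kcal/mol; the difference, 0.6 kcal/mol, is inside the margin.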